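Bonds to account for in `CN1[CH2:4][C:3](c2ccccc2)=[C:5](C)[CH2:1]1>>Cn1[cH:4][c:3](-c2ccccc2)[c:5](C)[cH:1]1.[H][H]`: H4-H1 has to form, while H4-C4 and C1-H1 have to break. That makes one new bond and two lost ones, all three on the same two hydrogens. H4 starts on C4, H1 starts on C1, and the two end up bonded only to each other, as the dihydrogen molecule `[H][H]`.

Note to self on the molecules. The reactant `CC1=C(c2ccccc2)CN(C)C1` is a dihydropyrrole, a neutral ring with one carbon-carbon double bond. The organic product `Cc1cn(C)cc1-c1ccccc1` is a pyrrole, also neutral, with the same substituents in the same ring positions.

The step drawn here, read from left to right, is a loss of dihydrogen from a five-membered ring (a 1,4-elimination across the ring).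

Walking round the ring of the reactant: the ring nitrogen, C4, C3, C5, C1, then back to the nitrogen. That is five ring atoms. C4 and C1 are the two ring carbons bonded to the nitrogen, so the reacting carbons flank it on either side. Both are methylene carbons as drawn. C4 holds H4 and one further hydrogen, C1 holds H1 and one further hydrogen, and each keeps that further hydrogen in the pyrrole.

Now the groups. The ring nitrogen bears a methyl group. C3 bears a phenyl group and C5 bears a methyl group, and these two carbons share the double bond of the reactant. So C4 sits next to the phenyl-bearing carbon, and C1 sits next to the methyl-bearing carbon. The two reacting carbons therefore share one neighbour, the nitrogen, and differ in their other neighbour. Neither C4 nor C1 carries any group of its own besides hydrogen.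

The carbon skeleton has to rearrange its bonding as well. C4-C3 rises to a double bond, C5-C1 rises to a double bond, and C3-C5 drops to a single bond. The bonds to the phenyl group and to both methyl groups stay as drawn.

So the question for this step: how far have H4-H1, H4-C4 and C1-H1 come at the saddle point, and where does that put the step among its like?

A bond's progress is the share made of its change in Wiberg bond order from end to end of the path; the energies, electronic, in the gas phase, at B3LYP-D3(BJ)/def2-SVP, count from the minimum at the reactant end of the path. The step has a barrier of 45.9 kcal/mol and a reaction energy of +4.3 kcal/mol. The saddle point has H4-H1 at 1.11 Å (bond order 0.40), H4-C4 at 1.50 Å (bond order 0.48) and C1-H1 at 1.51 Å (bond order 0.47). At the saddle point the three forming and breaking bonds have come 46% of their way on the mean; its class, 189 steps computed alike, has a median of 47%, with eight of ten from 45% to 55%: this step lies at the lower edge of that span, within a point of its end. Of these steps the half with a reaction energy of +10.5 kcal/mol or under has its saddle points at a median of 45%, the other half at 48%: in this class the bonds have come less far at the saddle points of the less uphill steps; this step is of the less uphill half. Three classes computed alike, in the order of their median reaction energies, each with that median and with the median of how far the bonds have come at its saddle points: 44 steps of the kind an uncatalysed four-centre hydrosilylation of a carbonyl group: -36.5 kcal/mol, 42%; 221 steps of the kind a [3,3]-sigmatropic rearrangement of an allylic imidate to an amide (the Overman type): -20.4 kcal/mol, 44%; this step's own class, 189 steps: +10.5 kcal/mol, 47%. Eight of ten or more of the steps of this step's class keep within 8 points of its median; allow for as much on a next step of the class; less far the less uphill that next step is.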